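The two reactants are `C=[C:8]([CH:5]=[C:6](N)N)[CH:3](C)N` and `C=[C:8]([CH:5]=[C:6](N)N)[CH2:3]N`. In each, C8 is the inner carbon of a methylene double bond and carries two further groups: the C5 carbon, which is doubly bonded to C6, and the saturated carbon C3. C6 bears two amino groups, and C3 bears one. The labelled reaction of the methyl member is `C=[C:8]([CH:5]=[C:6](N)N)[CH:3](C)N>>C=[C:8]=[CH:5][C:6](N)(N)[CH:3](C)N`. Between reactant and product, C3-C6 forms and C3-C8 breaks. In the drawn structures C8-C5 rises to a double bond and C6-C5 drops to a single bond, giving an allene unit next to a saturated C6. The four reacting atoms C3, C8, C5 and C6 make a ring of four at the saddle point. The one change between the members sits on C3 itself, the atom that exchanges one bond for another: a methyl group in one member, a hydrogen in its place in the other.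

From the structures alone, the forecaster pictured the migrating carbon as electron deficient while it is bound to both neighbours at once. The forecaster reasoned that a methyl group on that carbon should help it bear the deficiency by spreading the developing charge. The forecaster argued that a bond to a carbon with an extra substituent should be easier to stretch. Against this, the added group near the diamino carbon was expected to cost something. The forecaster judged that the electronic help should outweigh that cost, so the methyl member was expected to have the lower barrier by a clear margin.

For the energies, barriers are counted from the reactant as the data set optimised it on its own; unless something else is named they are given in electronic energy, in the gas phase, at B3LYP-D3/TZVP. The energies are the RGD1 data set's own, at B3LYP-D3/TZVP; the set assigned each saddle point to its reaction with a trained classifier and reports no path followed from any of them at a DFT level; bond orders and charges are ours, at B3LYP-D3(BJ)/def2-SVP on the data set's geometries. According to the calculation, the barrier in electronic energy at B3LYP-D3/TZVP in the gas phase (above the reactant as the data set optimised it on its own) of the methyl member lies 1.7 kcal/mol below that of the hydrogen member. On the two barriers: the blind forecast that the methyl member would have the lower barrier holds: the barrier in electronic energy at B3LYP-D3/TZVP in the gas phase (above the reactant as the data set optimised it on its own) for the hydrogen member, 92.9 kcal/mol, is higher than that for the methyl member, 91.2 kcal/mol. On the size of the gap: the blind forecast of 2.0 kcal/mol for the gap by which the methyl member would lie below the other, both barriers taken in electronic energy at B3LYP-D3/TZVP in the gas phase (above the reactant as the data set optimised it on its own), came out 0.3 kcal/mol too large, which counts as a hit.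

The two products come next, and the calculation finds that the reaction energy in electronic energy at B3LYP-D3/TZVP in the gas phase (between the molecules of the two sides, each as the data set optimised it on its own) for the hydrogen member, 23.9 kcal/mol, and that for the methyl member, 23.2 kcal/mol, are about the same.

The remaining questions concern the saddle points. For what is meant there, charges are IAO charges and bond orders are Wiberg bond orders in the IAO basis, at B3LYP-D3(BJ)/def2-SVP on the data set's geometries. The calculation finds that the transition state is central in both members. The bond from C3 that is given up is taken up next: C3-C8 at the transition state of the methyl member, 2.39 Å, is longer than that bond at the transition state of the hydrogen member, 2.28 Å. Within each member the two bonds of C3 can be set side by side. In one, at the transition state of the methyl member, C3-C6 is less advanced than C3-C8. In the other, at the transition state of the hydrogen member, C3-C6 is less advanced than C3-C8. The charge on the substituted atom comes next, and the calculation gives that the charge on C3 at the transition state of the methyl member, -0.21 e, is more positive than that at the transition state of the hydrogen member, -0.35 e. Both charges are negative, so on this measure the forecaster's picture of an electron-deficient migrating carbon is not borne out. For the other reacting atoms, the two members are about the same in the charge on C8 and the charge on C6, all at the transition state. The new bond of C3 remains: C3-C6 at the transition state of the hydrogen member, 2.48 Å, is shorter than that bond at the transition state of the methyl member, 2.67 Å. Does this distance go along with the barrier in the pair? In this pair the lower barrier in electronic energy at B3LYP-D3/TZVP in the gas phase goes with the longer C3-C6 distance at the transition state.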